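`C[C:7](C)=[S+:3][O-:8].C[C:4]#[C:1]C=O`

Look at what sits on the reacting atoms. In the sulfine, C7 carries two methyl groups and is double-bonded to S3, and S3 bears O8. In the alkyne, C4 carries a methyl group and C1 carries the aldehyde group. Written out, the step is `C[C:7](C)=[S+:3][O-:8].C[C:4]#[C:1]C=O>>C[C:7]1(C)[S:3][O:8][C:4](C)=[C:1]1C=O`. The step drawn here, read from left to right, is a 1,3-dipolar cycloaddition of a sulfine (a thiocarbonyl oxide) to an alkyne.

Which bonds change as drawn? C7-C1 forms and O8-C4 forms. C7-S3 drops to a single bond and C1-C4 drops to a double bond. The product is a five-membered ring.

What would you expect from the structures alone? The forecaster reasoned that the aldehyde should lower the alkyne's acceptor orbital and should bring the barrier down. It reasoned that the two methyl groups on C7 should raise the barrier somewhat, and that C7 would have to pyramidalize. The forecaster judged that these two effects would have to be weighed against each other. The forecaster reasoned that two weak pi bonds would be traded for a strong carbon-carbon bond and a carbon-oxygen bond. It thought that the weak sulfur-oxygen bond in the ring would keep the energy release in check.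

So how high is the barrier? Fix the convention now: unless something else is named, an energy here is an electronic energy at ωB97M-V/def2-TZVP on geometries from B3LYP-D3(BJ)/def2-SVP in the gas phase, and a barrier is counted from the separated molecules. The calculation arrives at a 17.6 kcal/mol barrier in electronic energy above the separated molecules at ωB97M-V/def2-TZVP//B3LYP-D3(BJ)/def2-SVP in the gas phase. The blind forecast of 17.0 kcal/mol for the barrier in electronic energy above the separated molecules at ωB97M-V/def2-TZVP//B3LYP-D3(BJ)/def2-SVP in the gas phase lies 0.6 kcal/mol under the calculated value and counts as a hit.

Is that the only number you could quote for this saddle point? Hold the geometries and change the method. Keeping the structures of the saddle point and of the minima on both sides as B3LYP-D3(BJ)/def2-SVP gave them, the barrier in electronic energy above the separated molecules in the gas phase is 5.9 kcal/mol at B3LYP-D3(BJ)/def2-SVP, 15.5 kcal/mol at B3LYP/6-31G(d), 6.4 kcal/mol at B3LYP-D3(BJ)/6-31G(d), 14.5 kcal/mol at ωB97X-D/6-311+G(d,p) and 17.6 kcal/mol at ωB97M-V/def2-TZVP.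

Now measure each one from the level that made the geometries. Going from B3LYP-D3(BJ)/def2-SVP to B3LYP/6-31G(d)//B3LYP-D3(BJ)/def2-SVP, in electronic energy in the gas phase, raises the barrier, counted from the separated molecules, by 9.6 kcal/mol. What does the next level do? Going from B3LYP-D3(BJ)/def2-SVP to B3LYP-D3(BJ)/6-31G(d)//B3LYP-D3(BJ)/def2-SVP, in electronic energy in the gas phase, moves the barrier, counted from the separated molecules, by 0.5 kcal/mol, which counts as about the same. And the last of the three? Going from B3LYP-D3(BJ)/def2-SVP to ωB97X-D/6-311+G(d,p)//B3LYP-D3(BJ)/def2-SVP, in electronic energy in the gas phase, raises the barrier, counted from the separated molecules, by 8.6 kcal/mol.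

Solvent comes last, with two continuum models for each of two solvents. Take the first solvent. Going from the gas phase to a conductor-like polarizable continuum model of acetonitrile at B3LYP-D3(BJ)/def2-SVP, in electronic energy, raises the barrier, counted from the separated molecules, by 4.0 kcal/mol. Its second model comes next. Going from the gas phase to the SMD (solvation model based on density) continuum model of acetonitrile at B3LYP-D3(BJ)/def2-SVP, in electronic energy, raises the barrier, counted from the separated molecules, by 4.2 kcal/mol. Now the other solvent. Going from the gas phase to a conductor-like polarizable continuum model of toluene at B3LYP-D3(BJ)/def2-SVP, in electronic energy, raises the barrier, counted from the separated molecules, by 2.1 kcal/mol. And its second model? Going from the gas phase to the SMD (solvation model based on density) continuum model of toluene at B3LYP-D3(BJ)/def2-SVP, in electronic energy, raises the barrier, counted from the separated molecules, by 3.0 kcal/mol.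

Where does the step lead? The path shows a reaction energy of -55.3 kcal/mol in electronic energy between the minima at the two ends of the path at B3LYP-D3(BJ)/def2-SVP in the gas phase. The calculation reaches a reaction energy of -47.8 kcal/mol in electronic energy between the minima at the two ends of the path at ωB97M-V/def2-TZVP//B3LYP-D3(BJ)/def2-SVP in the gas phase. The two sides have a reaction energy of -56.3 kcal/mol in electronic energy between the separate, relaxed molecules of the two sides at ωB97M-V/def2-TZVP//B3LYP-D3(BJ)/def2-SVP in the gas phase. The blind forecast of -37.0 kcal/mol for the reaction energy in electronic energy between the separate, relaxed molecules of the two sides at ωB97M-V/def2-TZVP//B3LYP-D3(BJ)/def2-SVP in the gas phase lies 19.3 kcal/mol over the calculated value.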